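`CC(C)/[CH:4]=[S+:7]/[O-:6].C/[CH:1]=[CH:9]\C(F)(F)F`

Both reactions start from the same molecule, `CC(C)/[CH:4]=[S+:7]/[O-:6]`, in which C4 is doubly bonded to S7 and S7 carries O6. Both alkenes carry a methyl group on C1. In each case C4-C9 forms and O6-C1 forms, and the product holds a five-membered ring of C4, S7, O6, C1 and C9. One reaction is drawn as `CC(C)/[CH:4]=[S+:7]/[O-:6].C/[CH:1]=[CH:9]\C(F)(F)F>>CC(C)[C@@H:4]1[S:7][O:6][C@@H:1](C)[C@H:9]1C(F)(F)F`, the other as `CC(C)/[CH:4]=[S+:7]/[O-:6].CO/[CH:9]=[CH:1]\C>>CO[C@@H:9]1[C@@H:4](C(C)C)[S:7][O:6][C@@H:1]1C`.

The group on C9 is what differs: trifluoromethyl in `C/[CH:1]=[CH:9]\C(F)(F)F`, methoxy in `C/[CH:1]=[CH:9]\OC`. C9 takes on a new bond in this step, and the varied group sits directly on that atom. C1, the other alkene carbon, stands next to it and bears the methyl group in both reactions.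

What does this one change do to the barrier? Does it touch the new bond at C9 alone, or the new bond at C1 as well? What happens to the charge on the reacting atoms, and where does each reaction end?

For the energies, what follows is electronic energy at ωB97M-V/def2-TZVP on geometries from B3LYP-D3(BJ)/def2-SVP in the gas phase, with each barrier counted from the separated molecules, wherever nothing else is named. Going from the methoxy member to the trifluoromethyl member lowers the barrier in electronic energy above the separated molecules at ωB97M-V/def2-TZVP//B3LYP-D3(BJ)/def2-SVP in the gas phase by 4.7 kcal/mol, from 22.1 kcal/mol to 17.4 kcal/mol. Beside this stands a second pair of barriers: the barrier in electronic energy above the separated molecules at B3LYP-D3(BJ)/def2-SVP in the gas phase for the trifluoromethyl member, 4.8 kcal/mol, is lower than that for the methoxy member, 11.2 kcal/mol.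

Each of the two transition states is exo, judged by the methyl group, and in each the reacting atoms form a ring of five atoms. Charges are IAO charges and bond orders are Wiberg bond orders in the IAO basis, at B3LYP-D3(BJ)/def2-SVP. The transition state is early in both members.

The group stands on C9. The bond to ask about next is C4-C9. C4-C9 at the transition state of the trifluoromethyl member, 2.31 Å, is longer than that bond at the transition state of the methoxy member, 2.16 Å. The bond at the other alkene carbon comes then, and O6-C1 at the transition state of the trifluoromethyl member, 2.07 Å, is shorter than that bond at the transition state of the methoxy member, 2.19 Å. How evenly do the two new bonds change? O6-C1 and C4-C9 are about equally far along at the transition state of the trifluoromethyl member.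

Charge at the reacting atoms is the next question, beginning with the atom that bears the group. The charge on C9 at the transition state of the trifluoromethyl member, -0.27 e, is more negative than that at the transition state of the methoxy member, 0.02 e. At the neighbouring alkene carbon, the charge on C1 at the transition state of the trifluoromethyl member, 0.00 e, is more positive than that at the transition state of the methoxy member, -0.06 e. On the other molecule, the charge on C4 at the transition state of the methoxy member, -0.26 e, and that at the transition state of the trifluoromethyl member, -0.26 e, are about the same, and the charge on O6 at the transition state of the trifluoromethyl member, -0.70 e, is more positive than that at the transition state of the methoxy member, -0.73 e.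

Where does each reaction end? For the closed ring, the reaction energy in electronic energy between the separate, relaxed molecules of the two sides at ωB97M-V/def2-TZVP//B3LYP-D3(BJ)/def2-SVP in the gas phase for the methoxy member, -34.7 kcal/mol, is higher than that for the trifluoromethyl member, -38.2 kcal/mol.

And the C4-C9 distance at the transition state, how does it go with the barrier?

In this pair the lower barrier in electronic energy above the separated molecules at ωB97M-V/def2-TZVP//B3LYP-D3(BJ)/def2-SVP in the gas phase goes with the longer C4-C9 distance at the transition state.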